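The bonds to be made and broken can be read straight off `C/[N+:3]([CH2-:4])=[CH:8]/C#N.CC(=O)O[CH:2]=[CH2:6]>>CC(=O)O[C@H:2]1[CH2:4][N:3](C)[C@@H:8](C#N)[CH2:6]1`: C8-C6 forms, C4-C2 forms, C6-C2 drops to a single bond, and nothing on the drawing breaks outright. Start with `[CH2-:4]/[N+:3](C)=[CH:8]\C#N`, an azomethine ylide. Its three-atom backbone runs C4, N3, C8. C4 is a methylene end with a formal negative charge. N3 carries the formal positive charge and a methyl group, and it is double-bonded to C8. C8 holds one hydrogen and the cyano group. The other partner, `[CH2:6]=[CH:2]OC(C)=O`, is vinyl acetate: C2 and C6 are the two carbons of the double bond, C2 carries the acetate oxygen and C6 is the methylene end.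

Which carbon goes to which end? The drawing answers that: the acetate-bearing C2 is joined to C4, and C6 is joined to C8, the carbon with the cyano group. Each end of the three-atom backbone takes up one carbon of the alkene, so the five atoms close into a single five-membered ring, the pyrrolidine `CC(=O)O[C@@H:2]1[CH2:6][C@H:8](C#N)[N:3](C)[CH2:4]1`. Walk round it and the order is C2, C4, N3, C8, C6 and back to C2. C6 is now a methylene between the two substituted ring carbons, C2 and C8. N3 has three single bonds, to C4, to C8 and to its methyl group, and carries no formal charge. Both C2 and C8 are stereocentres in the product as drawn. The acetate carbonyl and the triple bond of the cyano group stay as drawn on both sides.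

How high is the barrier to closing this ring? Energies are electronic, at B3LYP-D3(BJ)/def2-SVP; the barrier is counted from the complex of the two partners; each number in a solvent rests on single points at the gas-phase geometries and is set against the gas phase; 0.5 kcal/mol or less counts as about the same. In the calculation, the exo transition state comes with a barrier of 9.9 kcal/mol in the gas phase. With the conductor-like model, acetonitrile lowers the barrier by 0.7 kcal/mol; toluene lowers it by 0.4 kcal/mol: the second counts as about the same as in the gas phase. With SMD, acetonitrile lowers the barrier by 0.5 kcal/mol; toluene lowers it by 0.2 kcal/mol: both count as about the same as in the gas phase. Which of the two continuum models is used, the conductor-like one or SMD, moves the barrier by no more than 0.5 kcal/mol for either solvent. Charges are IAO charges. The labelled atoms are, as drawn, C4, N3 and C8 of the ylide and C2 and C6 of the vinyl group, and at them C8-C6 and C4-C2 form and C6-C2 drops to a single bond. The labelled atoms bear 0.27 e less charge, whatever its sign, at the transition state than at the reactant end of the path. Take 100 steps computed alike whose labelled atoms bear over 0.10 e less charge, signs aside, at the transition state: acetonitrile in the conductor-like model lowers the barrier in 31 of them, leaves it about the same in 37 and raises it in 32; this step is among the 31 with the lower barrier; in SMD acetonitrile leaves this step's barrier about the same.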